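Which groups sit at the reacting atoms? In `CC(=O)[CH:7]=[N+:2]=[N-:6]`, C7 carries an acetyl group and one hydrogen and is bonded to N2, the middle nitrogen, with its formal plus charge; the terminal N6 has the formal minus charge. In `CS(=O)(=O)/[CH:9]=[CH:5]/C`, C9 carries a methylsulfonyl group and C5 a methyl group, each beside one hydrogen, and these two groups stand trans across the C5-C9 double bond. The other side of the step is `CC(=O)[C@H:7]1[N:2]=[N:6][C@H:9](S(C)(=O)=O)[C@H:5]1C`.

The step drawn here, read from left to right, is a 1,3-dipolar cycloaddition of a diazo compound to an alkene.

Which bonds are new on the product side? C7-C5 forms, joining the diazo carbon to the methyl-bearing alkene carbon. N6-C9 forms, joining the terminal nitrogen to the sulfonyl-bearing alkene carbon.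

What happens to the bonds already there? No pair of atoms comes apart. C7-N2 drops to a single bond, and C5-C9 drops to a single bond.

What does the product look like? It is a single molecule with a five-membered ring, running C7, N2, N6, C9, C5 and back to C7. It bears no formal charges, and its drawing defines the configuration at C7, C9 and C5.

By reaction energy is meant the difference between the separate, relaxed molecules of the two sides; the comparison is of electronic energies in the gas phase; one set of geometries, optimised at B3LYP-D3(BJ)/def2-SVP, serves both levels.

From B3LYP-D3(BJ)/def2-SVP to B3LYP-D3(BJ)/def2-TZVP this step's reaction energy goes from -27.0 kcal/mol to -18.9 kcal/mol; the shift is +8.1 kcal/mol.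

Within the class, over 719 counted steps, the median shift is +4.7 kcal/mol, with eight of ten between +3.8 kcal/mol and +6.3 kcal/mol; among those counted, this step lies over that span.

Given a further step of the class, add 4.7 kcal/mol to its reaction energy at B3LYP-D3(BJ)/def2-SVP to estimate the one at B3LYP-D3(BJ)/def2-TZVP, allowing 1.6 kcal/mol (how far the span above reaches from its median); it is the shift's spread that the margin measures: how near either level comes to the true value is another matter.

Applied to this step, the rule turns -27.0 kcal/mol into -22.3 kcal/mol (plus 4.7 kcal/mol); the calculation at B3LYP-D3(BJ)/def2-TZVP has -18.9 kcal/mol; the difference, 3.4 kcal/mol, is outside the margin. For steps of this kind the more reliable ωB97M-V/def2-TZVP puts the reaction energy about 11 kcal/mol lower than B3LYP-D3(BJ)/def2-TZVP does, which would make it about -30 kcal/mol for this step.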